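Two molecules stand on the left of the drawing, and the groups at their reacting atoms can be read straight off it: `[CH3:1][OH:7].COC[C:2](c1cccc(Cl)c1)=[O:4]>>[CH2:1]=[O:7].COC[C@H:2](c1cccc(Cl)c1)[OH:4]`. One partner is methanol, `[CH3:1][OH:7]`. Its carbon, C1, carries three hydrogens, one of them named H1, and a single bond to O7, and O7 carries H7. The reacting carbon and the reacting oxygen of this molecule are direct neighbours, and C1 has no group on it other than O7 and its hydrogens. The other partner is a ketone, `COC[C:2](=[O:4])c1cccc(Cl)c1`. Its carbonyl carbon, C2, is double-bonded to O4 and carries no hydrogen as drawn. C2 has two carbon groups on it. On one side stands a phenyl ring with a chlorine in the meta position, counted from the ring carbon joined to C2. On the other side stands a methylene group that bears a methoxy group, which places the ether oxygen two bonds from C2. Only these two molecules appear on the left; the drawing has no third species.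

The step drawn here, read from left to right, is an uncatalysed transfer of two hydrogens from an alcohol to a carbonyl group.

Now the bookkeeping, atom by atom. Two bonds form and two break. H1-C1 breaks and H1-C2 forms, which moves H1 from the methanol carbon to the ketone carbon. O7-H7 breaks and H7-O4 forms, which moves H7 from the methanol oxygen to the ketone oxygen. C1-O7 rises to a double bond, and C2-O4 drops to a single bond. The drawing thus has one carbonyl group on each side, on the ketone at the left and on the new small molecule at the right.

On the right stand formaldehyde, `[CH2:1]=[O:7]`, and a secondary alcohol, `COC[C@@H:2]([OH:4])c1cccc(Cl)c1`. C1 keeps its two remaining hydrogens and ends as the carbon of formaldehyde. C2 ends with four different groups on it: the former H1, the hydroxyl group made of O4 and the former H7, the chlorinated phenyl ring and the methoxymethyl group, and the drawing gives this new stereocentre one definite hand. The chlorine and the methoxy group stay where they were, and the bond changes touch only C1, O7, H7, H1, C2 and O4.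

How far a bond has come means the share that it has made of its change in Wiberg bond order between the path's two ends; energies are electronic, at B3LYP-D3(BJ)/def2-SVP, in the gas phase, counted from the complex of the two partners. The barrier comes to 32.5 kcal/mol, the reaction energy to +7.6 kcal/mol. The saddle point has H1-C2 at 1.35 Å (bond order 0.44), H7-O4 at 1.15 Å (bond order 0.48), H1-C1 at 1.33 Å (bond order 0.47) and O7-H7 at 1.24 Å (bond order 0.39). On the mean the four forming and breaking bonds have come 53% of their way at the saddle point; the 40 steps of its class computed alike show a median of 51%, eight of ten between 47% and 54%: this step lies at the upper edge of that span, within a point of its end. These steps split at their median reaction energy, +5.8 kcal/mol: the less uphill half has its saddle points at a median of 50%, the other half at 53%: in this class the bonds have come less far at the saddle points of the less uphill steps; this step is of the more uphill half. Its class beside two others computed alike, in the order of their median reaction energies; each gives that median and the median of how far the bonds have come at the saddle points: 1,474 steps of the kind a 1,3-dipolar cycloaddition of a nitrile oxide to an alkene: -34.6 kcal/mol, 26%; 68 steps of the kind a [2+2] cycloaddition of two ketenes to a cyclobutane-1,3-dione: -27.8 kcal/mol, 39%; this step's own class, 40 steps: +5.8 kcal/mol, 51%. Within 4 points of the median of this step's class: there lie eight of ten or more of its steps, and so much a next step of the class has to allow for; less far the less uphill that next step is. At the more reliable ωB97M-V/def2-TZVP the median reaction energy for the 1,3-dipolar cycloaddition of a nitrile oxide to an alkene would be about -45 kcal/mol in place of -34.6 kcal/mol.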